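`CC[c:8]1[n:2][n:1][n:6](-c2ccccc2)[n:7]1`

Let us look at what hangs on the ring before we draw any arrows. An ethyl group sits on C8 and a phenyl group sits on N6, while N1 and N2 carry no group and stand next to each other in the five-membered ring. We draw the step as `CC[c:8]1[n:2][n:1][n:6](-c2ccccc2)[n:7]1>>CC[C:8]#[N+:7][N-:6]c1ccccc1.[N:2]#[N:1]`. As drawn, from left to right, this step is a loss of dinitrogen from a 2,5-disubstituted tetrazole to a nitrile imine. Two bonds break, C8-N2 and N6-N1. The atoms N1 and N2 leave as `N#N`, and C8, N7 and N6 stay with their groups in `CCC#[N+][N-]c1ccccc1`.

What would the structures lead us to? The forecaster reasoned that the ethyl group on C8 would give only a small push. The forecaster reasoned that the phenyl group would matter more, with the negative charge on N6 spreading into its ring. It judged that both groups would bring the barrier down from that of a bare tetrazole. It reasoned that the aromatic ring and the two strong sigma bonds would still keep the saddle point high. The forecaster expected dinitrogen to supply the driving force. It reasoned that the lost aromatic stabilization and the charge-separated dipole would pay that back. It concluded that the fragmentation would be uphill in electronic energy and that phenyl conjugation would keep it from being worse.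

We fix our convention before we write an energy on the board: unless something else is named, an energy here is an electronic energy at ωB97M-V/def2-TZVP on geometries from B3LYP-D3(BJ)/def2-SVP in the gas phase, and a barrier is counted from the reactant at its lowest located minimum. We begin from the bare electronic surface, where the calculation finds a barrier in electronic energy above the reactant at its lowest located minimum at ωB97M-V/def2-TZVP//B3LYP-D3(BJ)/def2-SVP in the gas phase that comes to 46.5 kcal/mol. The blind forecast of 41.0 kcal/mol for the barrier in electronic energy above the reactant at its lowest located minimum at ωB97M-V/def2-TZVP//B3LYP-D3(BJ)/def2-SVP in the gas phase was 5.5 kcal/mol too low.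

Now we walk through the kinds of energy at the same saddle point. Next in line comes a barrier in electronic energy with zero-point energy above the reactant at its lowest located minimum at ωB97M-V/def2-TZVP//B3LYP-D3(BJ)/def2-SVP in the gas phase that comes to 42.9 kcal/mol. We move on to a barrier in enthalpy above the reactant at its lowest located minimum at ωB97M-V/def2-TZVP//B3LYP-D3(BJ)/def2-SVP in the gas phase that comes to 43.5 kcal/mol. Then the harmonic free energy brings a barrier in free energy (harmonic, 1 atm) above the reactant at its lowest located minimum at ωB97M-V/def2-TZVP//B3LYP-D3(BJ)/def2-SVP in the gas phase that comes to 42.2 kcal/mol. A separate treatment of the low modes gives a barrier in free energy (low modes after Grimme, 1 atm) above the reactant at its lowest located minimum at ωB97M-V/def2-TZVP//B3LYP-D3(BJ)/def2-SVP in the gas phase that comes to 42.3 kcal/mol.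

The standard state of a free energy for dissolved molecules is a reference concentration of a mole in each litre, and it takes the place of the reference pressure used for a gas. On that state we write a barrier in free energy (harmonic, 1 M) above the reactant at its lowest located minimum at ωB97M-V/def2-TZVP//B3LYP-D3(BJ)/def2-SVP in the gas phase that comes to 42.2 kcal/mol. For the low-mode version we write a barrier in free energy (low modes after Grimme, 1 M) above the reactant at its lowest located minimum at ωB97M-V/def2-TZVP//B3LYP-D3(BJ)/def2-SVP in the gas phase that comes to 42.3 kcal/mol.

Where does the step lead? The path ends at a 20.4 kcal/mol reaction energy in electronic energy between the minima at the two ends of the path at ωB97M-V/def2-TZVP//B3LYP-D3(BJ)/def2-SVP in the gas phase. The same two minima give an 18.4 kcal/mol reaction energy in electronic energy between the minima at the two ends of the path at B3LYP-D3(BJ)/def2-SVP in the gas phase. Full separation brings a 22.3 kcal/mol reaction energy in electronic energy between the separate, relaxed molecules of the two sides at ωB97M-V/def2-TZVP//B3LYP-D3(BJ)/def2-SVP in the gas phase. The blind forecast of 12.0 kcal/mol for the reaction energy in electronic energy between the separate, relaxed molecules of the two sides at ωB97M-V/def2-TZVP//B3LYP-D3(BJ)/def2-SVP in the gas phase was 10.3 kcal/mol too low.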